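`CC(C)(C)[C:3](=[O:2])[Si:6](C)(C)C>>CC(C)(C)[C:3][O:2][Si:6](C)(C)C`

`COc1ccc([C:3](=[O:2])[Si:6](C)(C)C)cc1>>COc1ccc([C:3][O:2][Si:6](C)(C)C)cc1`

Taken from left to right as drawn, the one reaction is a 1,2-shift of silicon from carbon to oxygen in an acylsilane and so is the other.

The tert-butyl member and the 4-methoxyphenyl member differ in one group, the group on C3: a tert-butyl group in the one, a 4-methoxyphenyl group in the other. On the left-hand side of each reaction stands the acylsilane, in which C3 is double-bonded to O2 and singly bonded to Si6. On the right-hand side stands an isomer of that molecule, with the chain C3, O2, Si6: C3 has two bonds as drawn, one to O2 and one to the varied group, and the trimethylsilyl silicon Si6 is now bonded to O2. In both reactions the Si6-O2 bond forms, the Si6-C3 bond breaks, and C3-O2 drops to a single bond. The varied group stands on C3 on both sides, so it sits directly on an atom whose bonds change. In the tert-butyl member, the quaternary carbon of the group is the atom bonded to C3. In the 4-methoxyphenyl member, a ring carbon is the atom bonded to C3, and the methoxy group stands on the ring carbon para to that one.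

For both members the reaction energy is taken between the reactant and the product, each at its lowest located minimum, right-hand side less left-hand side; neither kind of energy has structures of its own: structures and harmonic frequencies are those of B3LYP-D3(BJ)/def2-SVP; only the kind of energy changes; level and medium stay B3LYP-D3(BJ)/def2-SVP and the gas phase; lower means more negative or less positive, and a lower member is named only where the two differ by more than 1.0 kcal/mol; each free energy is that of ideal gases at 1 atm and 298.15 K. The tert-butyl member's reaction energy in electronic energy amounts to 30.4 kcal/mol, the 4-methoxyphenyl member's to 27.6 kcal/mol; the two differ by 2.8 kcal/mol, with the 4-methoxyphenyl member the lower. In free energy the tert-butyl member shows a reaction energy of 28.1 kcal/mol, the 4-methoxyphenyl member one of 26.7 kcal/mol; the two differ by 1.4 kcal/mol, with the 4-methoxyphenyl member the lower. The difference, the 4-methoxyphenyl member's reaction energy less the tert-butyl member's, is itself a reaction energy: that of a formal exchange, the 4-methoxyphenyl member's reaction run forwards and the tert-butyl member's run backwards. As the kind of energy changes, the tert-butyl member's reaction energy shifts by -2.3 kcal/mol, the 4-methoxyphenyl member's by -0.9 kcal/mol; the difference was -2.8 kcal/mol and becomes -1.4 kcal/mol: a change of 1.4 kcal/mol. For 98 pairs from 80 reactions of the class, signs aside, the median is 0.8 kcal/mol for a reaction energy's shift and 0.4 kcal/mol for a difference's change, and 0.6 kcal/mol bounds the change in eight pairs out of ten; 47 pairs can be ranked in electronic energy, and in free energy the ranking is unchanged in 41, reversed in none and lost, as too close, in 6; that count includes this pair. In the case of one more pair from this class, estimate the difference in free energy by the one in electronic energy; eight times out of ten the two lie within 0.6 kcal/mol; the ranking is kept in 41 of 47 ranked pairs; single reaction energies are shifted at least twice as much, 0.8 kcal/mol against 0.4 kcal/mol in the median; the accuracy of the harmonic treatment is not what these counts test. Held against that rule, this pair's difference changes by 1.4 kcal/mol, outside the rule's 0.6 kcal/mol; and the 4-methoxyphenyl member keeps the lower reaction energy from electronic energy to free energy.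

How often such an estimate holds was counted on some computed cases of the class; for further cases it may hold less often.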